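In the step `[H]/N=C/[C:6](O)=[CH:7]\[O:8][CH:4]=C>>[H]/N=C/[C:6](O)([CH:4]=C)[CH:7]=[O:8]`, the reacting atom C6 carries a hydroxyl group and an iminomethyl group, its neighbour C7 carries one hydrogen, and O8 stands between C7 and the vinyl group, whose inner carbon is C4. What changes in this step is this: a carbon-carbon bond forms, a carbon-oxygen bond breaks, a carbon-oxygen single bond becomes a double bond and a carbon-carbon double bond becomes a single bond; the class of this step holds steps that start from one molecule, taken from a public data set and computed anew, that share one pattern of such changes with it. For the class it counts which bonds change and which of them share an atom, nothing else in the molecule; no member has more than 10 non-hydrogen atoms. The reactant is an open chain with a double bond between C6 and C7, and both ends of that double bond bear oxygen: the hydroxyl oxygen on C6 and the ether oxygen O8 on C7. The iminomethyl group joins C6 through its carbon, and its nitrogen bears one hydrogen. C4 bears one hydrogen and is double-bonded to a terminal methylene carbon. The reacting atoms lie along the path C6, C7, O8, C4, three bonds long, and the bond that forms joins the two ends of that path. C6-C4 forms and C4-O8 breaks. The vinyl group passes from O8 to C6. C7-O8 rises to a double bond and C6-C7 drops to a single bond. At the saddle point the reacting atoms form a ring of four atoms. The product has a new formyl group, made of C7 and O8, and C6 now bears four groups: hydroxyl, iminomethyl, vinyl and formyl. On geometries from B3LYP-D3(BJ)/def2-SVP throughout: electronic energies in the gas phase, with barriers from the minimum at the reactant end of the path. 73.6 kcal/mol at M06-2X/def2-TZVP, 70.3 kcal/mol at ωB97M-V/def2-TZVP: this step's barrier moves by -3.3 kcal/mol between the two. Eight of ten of the 82 steps of its class computed alike show a move between -3.8 kcal/mol and -1.1 kcal/mol, with a median of -3.0 kcal/mol: this step lies inside that span. With the median of the class added, the barrier at M06-2X/def2-TZVP met the one at ωB97M-V/def2-TZVP within 1.9 kcal/mol in eight of ten or more of the counted steps; the same sum and allowance serve for a next step computed alike. This step's own two misses: 3.3 kcal/mol with nothing added, 0.3 kcal/mol with the median added (70.6 kcal/mol against 70.3 kcal/mol); the second is within the allowance. The 82 steps counted include this step.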